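`Fc1ccc(/[CH:8]=[CH:9]/[CH:6]=[CH2:2])cc1.FC(F)[CH:7]=[O:1]`

The bonds to be made are C2-C7 and C8-O1, as drawn in `Fc1ccc(/[CH:8]=[CH:9]/[CH:6]=[CH2:2])cc1.FC(F)[CH:7]=[O:1]>>Fc1ccc([C@H:8]2[CH:9]=[CH:6][CH2:2][C@@H:7](C(F)F)[O:1]2)cc1`. In the same step C7-O1 drops to a single bond, C2-C6 and C9-C8 each drop to a single bond, and C6-C9 rises to a double bond. Set beside this reaction stands `[CH2:2]=[CH:6][CH:9]=[CH2:8].FC(F)[CH:7]=[O:1]>>FC(F)[C@@H:7]1[CH2:2][CH:6]=[CH:9][CH2:8][O:1]1`. The two differ in one group: the 4-fluorophenyl member carries that group on C8, and the hydrogen member carries hydrogen there. The change therefore sits directly on an atom that gains a bond, at the carbon end of C8-O1. What has to be known before anything is claimed? How high is each barrier? Do the two new bonds have the same lengths in both members? Does the charge on the reacting atoms shift with the group?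

What follows is electronic energy at ωB97M-V/def2-TZVP on geometries from B3LYP-D3(BJ)/def2-SVP in the gas phase, with each barrier counted from the separated molecules, wherever nothing else is named. The barrier is the plain test, and in the calculation from the hydrogen member to the 4-fluorophenyl member the barrier in electronic energy above the separated molecules at ωB97M-V/def2-TZVP//B3LYP-D3(BJ)/def2-SVP in the gas phase goes down by 3.4 kcal/mol, from 19.5 kcal/mol to 16.1 kcal/mol. That gap leaves the saddle points themselves still to be opened. For what they hold, charges are IAO charges and bond orders are Wiberg bond orders in the IAO basis, at B3LYP-D3(BJ)/def2-SVP.

The group stands on C8. The bond to inspect then is C8-O1, and the question is how long it is in each member. In the optimised structures, C8-O1 at the transition state of the hydrogen member, 2.10 Å, is shorter than that bond at the transition state of the 4-fluorophenyl member, 2.27 Å. A sceptic asks next about C2-C7, the bond away from the group: does it stay put? Here C2-C7 at the transition state of the 4-fluorophenyl member, 1.93 Å, is shorter than that bond at the transition state of the hydrogen member, 2.03 Å. Which of the two new bonds has come further in the 4-fluorophenyl member? At the transition state of the 4-fluorophenyl member, C8-O1 is less advanced than C2-C7. And where do both saddle points stand along the path? The transition state is early in both members.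

Where does the step end, once the ring is closed? The reaction energy in electronic energy between the separate, relaxed molecules of the two sides at ωB97M-V/def2-TZVP//B3LYP-D3(BJ)/def2-SVP in the gas phase for the 4-fluorophenyl member, -31.7 kcal/mol, is higher than that for the hydrogen member, -33.9 kcal/mol. Does the order of the barriers depend on the method, when the geometries' own functional supplies the energies? The barrier in electronic energy above the separated molecules at B3LYP-D3(BJ)/def2-SVP in the gas phase for the hydrogen member, 13.8 kcal/mol, is higher than that for the 4-fluorophenyl member, 10.3 kcal/mol.

Back at the transition states, charge remains to be checked. For the carbons of the C2-C7 bond, the two members are about the same in the charge on C2 and the charge on C7, all at the transition state. What sits on C8, the atom that carries the change? The charge on C8 at the transition state of the hydrogen member, -0.13 e, is more negative than that at the transition state of the 4-fluorophenyl member, -0.01 e. And on O1, its new partner? The charge on O1 at the transition state of the 4-fluorophenyl member, -0.49 e, is more negative than that at the transition state of the hydrogen member, -0.44 e. Does the charge on O1 go along with the barrier here? In this pair the lower barrier in electronic energy above the separated molecules at ωB97M-V/def2-TZVP//B3LYP-D3(BJ)/def2-SVP in the gas phase goes with the more negative charge on O1 at the transition state.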